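Notes to self on one step. In `C/[CH:1]=[CH:2]/[CH:6]=[CH2:9].Fc1cc(F)cc([CH:4]=[O:5])c1>>C[C@H:1]1[CH:2]=[CH:6][CH2:9][O:5][C@H:4]1c1cc(F)cc(F)c1`, C1 carries the methyl group, C9 is a methylene end, and C4 is the aldehyde carbon, bonded to O5 and to a phenyl ring with two fluorines. C1-C4 forms and C9-O5 forms, so the product has a six-membered ring. C1-C2 drops to a single bond, C6-C9 drops to a single bond, C4-O5 drops to a single bond, and C2-C6 rises to a double bond.

The step drawn here, read from left to right, is a hetero-Diels-Alder reaction of a diene with a heterodienophile.

The transition state is endo, and its reacting atoms form a ring of six atoms.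

The forecaster reasoned that an uncatalysed carbonyl would be a poor partner, since its double bond would be strong and polarised. The diene should also pay for adopting its cisoid conformation. The two fluorines should assist the electrophilic aldehyde carbon, and the forecaster expected the conjugation of ring and carbonyl to be sacrificed along the path. The forecaster reasoned that trading two pi bonds for two sigma bonds would be favourable. It expected the gain to be smaller than in an all-carbon ring closure because the carbon-oxygen pi bond given up would be comparatively strong. Lost conjugation with the fluorinated ring should shrink the gain further.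

How high is the climb? Energies are given in electronic energy at ωB97M-V/def2-TZVP//B3LYP-D3(BJ)/def2-SVP in the gas phase and a barrier is counted from the separated molecules, unless something else is named. The calculation gives a 24.1 kcal/mol barrier above the separated molecules, in electronic energy at ωB97M-V/def2-TZVP//B3LYP-D3(BJ)/def2-SVP in the gas phase. The blind forecast of 28.0 kcal/mol for the barrier in electronic energy above the separated molecules at ωB97M-V/def2-TZVP//B3LYP-D3(BJ)/def2-SVP in the gas phase lies 3.9 kcal/mol over the calculated value.

That is the bare electronic energy, so the other kinds of energy are next. Zero-point energy comes first, with a 26.2 kcal/mol barrier above the separated molecules, in electronic energy with zero-point energy at ωB97M-V/def2-TZVP//B3LYP-D3(BJ)/def2-SVP in the gas phase. Enthalpy gives a 25.2 kcal/mol barrier above the separated molecules, in enthalpy at ωB97M-V/def2-TZVP//B3LYP-D3(BJ)/def2-SVP in the gas phase.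

The free energy of activation is the free-energy difference between the saddle point and the reactants in their standard state, the quantity that enters a rate expression. Here the step has a 39.8 kcal/mol barrier above the separated molecules, in free energy (harmonic, 1 atm) at ωB97M-V/def2-TZVP//B3LYP-D3(BJ)/def2-SVP in the gas phase. With the low modes treated after Grimme, the figure is a 40.7 kcal/mol barrier above the separated molecules, in free energy (low modes after Grimme, 1 atm) at ωB97M-V/def2-TZVP//B3LYP-D3(BJ)/def2-SVP in the gas phase. The other standard state gives a 37.9 kcal/mol barrier above the separated molecules, in free energy (harmonic, 1 M) at ωB97M-V/def2-TZVP//B3LYP-D3(BJ)/def2-SVP in the gas phase. The low-mode treatment on that standard state gives a 38.8 kcal/mol barrier above the separated molecules, in free energy (low modes after Grimme, 1 M) at ωB97M-V/def2-TZVP//B3LYP-D3(BJ)/def2-SVP in the gas phase.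

Now the level of theory. The barrier in electronic energy above the separated molecules in the gas phase, always with the saddle point and the minima on both sides as optimised at B3LYP-D3(BJ)/def2-SVP, comes to 19.0 kcal/mol at B3LYP-D3(BJ)/def2-SVP, 22.7 kcal/mol at B3LYP-D3(BJ)/def2-TZVP, 23.8 kcal/mol at ωB97X-D/6-311+G(d,p), 22.0 kcal/mol at ωB97X-D/def2-SVP and 24.1 kcal/mol at ωB97M-V/def2-TZVP. One level at a time, set against B3LYP-D3(BJ)/def2-SVP, B3LYP-D3(BJ)/def2-TZVP//B3LYP-D3(BJ)/def2-SVP raises the barrier, counted from the separated molecules, by 3.7 kcal/mol; both barriers are in electronic energy in the gas phase. Next, set against B3LYP-D3(BJ)/def2-SVP, ωB97X-D/def2-SVP//B3LYP-D3(BJ)/def2-SVP raises the barrier, counted from the separated molecules, by 3.0 kcal/mol; both barriers are in electronic energy in the gas phase. Then, set against B3LYP-D3(BJ)/def2-SVP, ωB97X-D/6-311+G(d,p)//B3LYP-D3(BJ)/def2-SVP raises the barrier, counted from the separated molecules, by 4.8 kcal/mol; both barriers are in electronic energy in the gas phase.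

Solvent comes last. Going from the gas phase to a conductor-like polarizable continuum model of toluene at B3LYP-D3(BJ)/def2-SVP, in electronic energy, moves the barrier, counted from the separated molecules, by 0.5 kcal/mol: the two values count as about the same. Staying with toluene, going from the gas phase to the SMD (solvation model based on density) continuum model of toluene at B3LYP-D3(BJ)/def2-SVP, in electronic energy, raises the barrier, counted from the separated molecules, by 1.1 kcal/mol. Acetonitrile next: going from the gas phase to a conductor-like polarizable continuum model of acetonitrile at B3LYP-D3(BJ)/def2-SVP, in electronic energy, moves the barrier, counted from the separated molecules, by 1.0 kcal/mol: the two values count as about the same. Going from the gas phase to the SMD (solvation model based on density) continuum model of acetonitrile at B3LYP-D3(BJ)/def2-SVP, in electronic energy, raises the barrier, counted from the separated molecules, by 1.1 kcal/mol.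

Finally, where the step leads. The path ends on a reaction energy that comes to -15.9 kcal/mol between the minima at the two ends of the path, in electronic energy at ωB97M-V/def2-TZVP//B3LYP-D3(BJ)/def2-SVP in the gas phase. The same path shows a reaction energy that comes to -12.1 kcal/mol between the minima at the two ends of the path, in electronic energy at B3LYP-D3(BJ)/def2-SVP in the gas phase. The drawn step carries a reaction energy that comes to -24.5 kcal/mol between the separate, relaxed molecules of the two sides, in electronic energy at ωB97M-V/def2-TZVP//B3LYP-D3(BJ)/def2-SVP in the gas phase. The blind forecast of -15.0 kcal/mol for the reaction energy in electronic energy between the separate, relaxed molecules of the two sides at ωB97M-V/def2-TZVP//B3LYP-D3(BJ)/def2-SVP in the gas phase lies 9.5 kcal/mol over the calculated value.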